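Which bonds have to be made and broken in `O=C(c1cn[c:8]([N:5]=[N+:3]=[N-:4])[n:1]c1)C(F)(F)F>>O=C(c1cn[c:8]2[n:5][n:3][n:4][n:1]2c1)C(F)(F)F`, and what barrier does this step have in two kinds of calculation?

The step drawn here, read from left to right, is an azide-tetrazole ring closure. One bond has to be made, N1-N4, and no bond has to be broken outright. C8-N5, a single bond in the reactant, gains double-bond character. N3-N4 and N3-N5 also take part: in the reactant they are drawn as double bonds, and in the product as aromatic ones.

Now look at what carries these atoms. The reactant is built on a pyrimidine ring, six atoms with two nitrogens, and N1 is one of those nitrogens. C8 is the ring carbon between N1 and the other ring nitrogen, and it carries the azide group through N5. That group is a chain of three nitrogens: N5 is bonded to C8, N3 stands in the middle with a formal positive charge, and N4 is the end atom with a formal negative charge. N1 has no substituent; its neighbours in the ring are C8 and a ring carbon bearing a hydrogen. The ring carbon opposite C8 carries the one other substituent, a trifluoroacetyl group, which is a carbonyl whose carbon also bears a trifluoromethyl group. No bond in that group changes.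

The product has a new five-membered ring of one carbon and four nitrogens, and it shares the edge between C8 and N1 with the pyrimidine ring. N1 now bears three ring bonds, to C8, to N4 and to its ring carbon, and the product as drawn carries no formal charges.

Barriers from the reactant at its lowest located minimum, in electronic energy, in the gas phase, on geometries optimised at B3LYP-D3(BJ)/def2-SVP. At B3LYP-D3(BJ)/def2-SVP this step's barrier is 25.2 kcal/mol, at B3LYP-D3(BJ)/def2-TZVP 25.0 kcal/mol: a move by -0.2 kcal/mol. Among the 355 steps of its class computed alike the median move is -0.1 kcal/mol; between -0.5 kcal/mol and +0.7 kcal/mol lie eight of ten: this step lies inside that span. A small median move, -0.1 kcal/mol: on a next step of this class computed alike allow for 0.8 kcal/mol around the barrier at B3LYP-D3(BJ)/def2-SVP with the median added: so near the sum came to the barrier at B3LYP-D3(BJ)/def2-TZVP in eight of ten or more of these steps. For this step the sum is 25.1 kcal/mol and the barrier at B3LYP-D3(BJ)/def2-TZVP 25.0 kcal/mol: 0.1 kcal/mol apart, within the allowance.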